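`C[Si:4](C)(C)[C:2](c1cccc(C#N)c1)=[O:8]`

Three partners sit on the reacting carbon C2 as the step is drawn: the oxygen O8, the silicon Si4 with its three methyl groups, and a benzene ring that carries a cyano group meta to the point where C2 is attached: `C[Si:4](C)(C)[C:2](c1cccc(C#N)c1)=[O:8]>>C[Si:4](C)(C)[O:8][C:2]c1cccc(C#N)c1`. The step drawn here, read from left to right, is a 1,2-shift of silicon from carbon to oxygen in an acylsilane.

The molecule on the left is a carbonyl compound in which C2 is doubly bonded to O8 and singly bonded to Si4 and to a ring carbon. O8 has C2 as its one partner. Si4 and O8 are both bound to C2 in this reactant, so the new bond joins two neighbours of the same carbon. The Si4-O8 bond forms and the Si4-C2 bond breaks, and silicon passes from C2 to O8. C2-O8 drops to a single bond. The molecule on the right is a siloxycarbene: O8 links Si4 to C2, and C2 has two bonds, one to O8 and one to the ring carbon, with no third partner drawn on it.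

The level is B3LYP-D3(BJ)/def2-SVP throughout, and the kind of energy is electronic; a solvent model enters by single points alone, on the geometries optimised in the gas phase; the zero of every barrier is the reactant at its lowest located minimum. For this step the calculation gives a barrier of 36.2 kcal/mol in the gas phase and of 37.0 kcal/mol in a conductor-like polarizable continuum model of toluene; that makes a shift of +0.8 kcal/mol. Among the steps counted for the class, 105 in all, the shifts centre on a median of +0.5 kcal/mol, with eight of ten inside +0.1 kcal/mol to +0.9 kcal/mol; this step is one of the counted; it lies within that span. If a further step of this class is in question, to get the barrier in the conductor-like model of toluene, add 0.5 kcal/mol to the one in the gas phase, the margin being 0.4 kcal/mol (so far does the span reach from its median); the margin is as wide as the shift scatters in the class and says nothing of a model's accuracy; the margin of this class is larger than half of its median shift (0.4 kcal/mol against 0.5 kcal/mol): in eight of ten counted steps the barrier shifts the same way, by +0.1 kcal/mol at one end and +0.9 kcal/mol at the other. Carried out on this step, the rule gives 36.2 kcal/mol plus 0.5 kcal/mol, that is 36.7 kcal/mol; the calculation in the conductor-like model of toluene gives 37.0 kcal/mol; the gap, 0.3 kcal/mol, lies inside the margin; without the 0.5 kcal/mol of the rule the gap is 0.8 kcal/mol.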